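`[H]/[N:8]=[CH:3]/[CH:2]1O[CH:4]1[CH:6](C)C`

Let us put the bonds on the board one by one. N8-H6 forms and C6-H6 breaks, so the hydrogen H6 leaves the isopropyl carbon C6 and ends on the imine nitrogen N8. C4-C2 breaks, and that is the carbon-carbon bond of the three-membered ring, the epoxide; the two carbon-oxygen bonds of that ring stay as they are, so the oxygen ends up as the bridge of an open chain. C6-C4 rises to a double bond. C2-C3 rises to a double bond. N8-C3 drops to a single bond. We start from `[H]/[N:8]=[CH:3]/[CH:2]1O[CH:4]1[CH:6](C)C` and we arrive at `C[C:6](C)=[CH:4]O/[CH:2]=[CH:3]\[NH2:8]`, a divinyl ether with an amino group at one end.

Now we walk round the reacting atoms: N8, C3, C2, C4, C6, H6, and back to N8. At the saddle point these atoms form a ring of six, and every one of the six changes on the board lies on that ring. The saddle point and the minima on both sides of it are optimised at B3LYP-D3(BJ)/def2-SVP in the gas phase; each of the other levels we have is a single point on those same geometries.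

What is open, then? How high is the barrier for this hydrogen shift with ring opening? And how much does that number move when we keep the geometries and change the level?

Before any energy goes on the board we fix the convention: what follows is electronic energy at B3LYP-D3(BJ)/def2-SVP in the gas phase wherever nothing else is named, with each barrier counted from the minimum at the reactant end of the path.

We begin with the shifts, and we go through the levels by name, starting with what happens when the dispersion term alone is at stake. The calculation gives a plain reply: at B3LYP-D3(BJ)/def2-SVP, in electronic energy, the D3(BJ) dispersion term moves the barrier, counted from the minimum at the reactant end of the path, by 0.5 kcal/mol, which counts as about the same. Next we leave this level for the triple-zeta single points. The calculation shows that, in electronic energy in the gas phase, the change from B3LYP-D3(BJ)/def2-SVP to M06-2X/def2-TZVP//B3LYP-D3(BJ)/def2-SVP raises the barrier, counted from the minimum at the reactant end of the path, by 4.5 kcal/mol. For the remaining level the calculation shows that, in electronic energy in the gas phase, the change from B3LYP-D3(BJ)/def2-SVP to ωB97M-V/def2-TZVP//B3LYP-D3(BJ)/def2-SVP raises the barrier, counted from the minimum at the reactant end of the path, by 6.1 kcal/mol.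

With the shifts on the board we can write the barriers themselves beside them, in the same order of levels. According to the calculations, the barrier in electronic energy above the minimum at the reactant end of the path in the gas phase, always with the saddle point and the minima on both sides as optimised at B3LYP-D3(BJ)/def2-SVP, comes to 34.3 kcal/mol at B3LYP-D3(BJ)/def2-SVP, 34.8 kcal/mol at B3LYP/def2-SVP, 38.8 kcal/mol at M06-2X/def2-TZVP and 40.4 kcal/mol at ωB97M-V/def2-TZVP.

That leaves the two ends of the path, imine epoxide on one side and amino divinyl ether on the other. How do the two minima stand against each other? At the geometry's own level the calculation gives a -7.7 kcal/mol reaction energy in electronic energy between the minima at the two ends of the path at B3LYP-D3(BJ)/def2-SVP in the gas phase. With the dispersion term left out it gives a -8.1 kcal/mol reaction energy in electronic energy between the minima at the two ends of the path at B3LYP/def2-SVP//B3LYP-D3(BJ)/def2-SVP in the gas phase. Then comes a -4.3 kcal/mol reaction energy in electronic energy between the minima at the two ends of the path at M06-2X/def2-TZVP//B3LYP-D3(BJ)/def2-SVP in the gas phase. The final entry on the board, as the calculation gives it, is a -3.4 kcal/mol reaction energy in electronic energy between the minima at the two ends of the path at ωB97M-V/def2-TZVP//B3LYP-D3(BJ)/def2-SVP in the gas phase.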